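`CC(=O)[C:9](C)=[N+:6]=[N-:2].FC(F)(F)[C:5]#[CH:3]`

The bonds of this step change within a ring of five reacting atoms at the saddle point, C9, N6, N2, C5 and C3, in the reaction `CC(=O)[C:9](C)=[N+:6]=[N-:2].FC(F)(F)[C:5]#[CH:3]>>CC(=O)[C@:9]1(C)[N:6]=[N:2][C:5](C(F)(F)F)=[CH:3]1`. The step drawn here, read from left to right, is a 1,3-dipolar cycloaddition of a diazo compound to an alkyne. The diazo compound `CC(=O)[C:9](C)=[N+:6]=[N-:2]` carries its three-atom unit on C9: C9 is double-bonded to N6, N6 has a formal positive charge and is double-bonded to N2, and N2, the terminal atom, has a formal negative charge. Besides N6, C9 bears a methyl group and an acetyl group, whose carbonyl carbon is joined directly to C9. The alkyne `[CH:3]#[C:5]C(F)(F)F` has a triple bond between C5 and C3. C5 bears the trifluoromethyl group, and C3 bears the one hydrogen of the molecule. The two molecules are joined at both ends of the three-atom unit. At its carbon end, C9-C3 forms, a new bond from the carbon with the methyl and acetyl groups to the hydrogen-bearing alkyne carbon. At its nitrogen end, N2-C5 forms, a new bond from the terminal nitrogen to the carbon with the trifluoromethyl group. C9-N6 drops to a single bond, and C3-C5 drops to a double bond. N6-N2 is drawn as a double bond in the diazo compound and in the product. The product `CC(=O)[C@@:9]1(C)[CH:3]=[C:5](C(F)(F)F)[N:2]=[N:6]1` holds a new ring of five atoms, with two adjacent nitrogens and formal charges on neither. In it C9 has four single bonds, to the methyl group, the acetyl group, N6 and C3, and it is drawn as a stereocentre of one configuration. Both barriers count from the separated molecules, at B3LYP-D3(BJ)/def2-SVP in the gas phase, with geometries and harmonic frequencies of that level; in this class two molecules meet at the saddle point. Added here is the change in zero-point energy, the energy that a molecule's vibrations keep even at absolute zero. This reaction's barrier: 9.3 kcal/mol in electronic energy, 10.0 kcal/mol with zero-point energy; the correction is +0.7 kcal/mol. Four in five of 227 counted reactions of the class show a correction from +0.5 kcal/mol to +1.2 kcal/mol, median +0.8 kcal/mol. For a further reaction of the class: its electronic barrier plus 0.8 kcal/mol, margin 0.4 kcal/mol: enough in at least four of five counted reactions. Here: 9.3 kcal/mol plus 0.8 kcal/mol makes 10.1 kcal/mol, against 10.0 kcal/mol computed: 0.1 kcal/mol apart, inside the margin.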